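Notes to self on a pair of ring fragmentations. Start from the drawings. The hydroxy member is `C[c:7]1[c:5](O)[c:2](=O)[nH][nH:1]1`, the methyl member is `C[c:5]1[c:7](C)[nH:1][nH][c:2]1=O`. Both are five-membered rings with two neighbouring ring nitrogens, a carbonyl carbon C2 and a methyl group on C7. The one thing that varies is the group on C5, a hydroxyl group or a methyl group. C5 is itself a reacting atom, and it sits between C2 and C7 in the ring.

What has to happen, from the drawn reaction `C[c:7]1[c:5](O)[c:2](=O)[nH][nH:1]1>>C[C:7]#[C:5]O.O=[C:2]1N[NH:1]1`: C2-C5 breaks, N1-C7 breaks, and N1-C2 forms. That leaves an alkyne made of C5 and C7, plus a three-membered ring holding C2 and both nitrogens. The four reacting atoms form a ring of four at the transition state. The varied group ends up directly on an alkyne carbon.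

The forecaster reasoned that a hydroxyl group on a triple bond would be an uncomfortable arrangement, which should push the product side up. It reasoned that the hydroxyl group next to the carbonyl would also steady the starting ring by donation, while a methyl group was thought to give only weak help there. The forecaster assumed that the transition state would already feel both effects. The methyl member was therefore expected to have the clearly easier climb.

Convention before any energy: energies are given in electronic energy at ωB97M-V/def2-TZVP//B3LYP-D3(BJ)/def2-SVP in the gas phase, unless something else is named, and a barrier is counted from the minimum at the reactant end of the path. On the order of the two barriers: the blind forecast that the methyl member would have the lower barrier holds: the barrier in electronic energy above the minimum at the reactant end of the path at ωB97M-V/def2-TZVP//B3LYP-D3(BJ)/def2-SVP in the gas phase for the methyl member, 119.7 kcal/mol, is lower than that for the hydroxy member, 121.6 kcal/mol. The calculation gives the difference directly: the barrier in electronic energy above the minimum at the reactant end of the path at ωB97M-V/def2-TZVP//B3LYP-D3(BJ)/def2-SVP in the gas phase of the hydroxy member lies 1.9 kcal/mol above that of the methyl member. On the size of the gap: the blind forecast of 5.0 kcal/mol for the gap by which the methyl member would lie below the other, both barriers taken in electronic energy above the minimum at the reactant end of the path at ωB97M-V/def2-TZVP//B3LYP-D3(BJ)/def2-SVP in the gas phase, came out 3.1 kcal/mol too large.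

Where the step ends comes next, and the calculation finds that the reaction energy in electronic energy between the minima at the two ends of the path at ωB97M-V/def2-TZVP//B3LYP-D3(BJ)/def2-SVP in the gas phase for the methyl member, 77.7 kcal/mol, is lower than that for the hydroxy member, 84.1 kcal/mol. On the position of the saddle point, the transition state is late in both members.

Now the bonds, with the definition up front: by bond order is meant the Wiberg bond order in the IAO basis, by charge the IAO charge, at B3LYP-D3(BJ)/def2-SVP. The bond attached to the varied carbon is C2-C5. The calculation finds that at the transition state of the hydroxy member, N1-C2 is further along than C2-C5, and at the transition state of the hydroxy member, N1-C7 is further along than C2-C5. Turning to the other ring, at the transition state of the methyl member, N1-C2 is further along than C2-C5, and N1-C7 is further along than C2-C5 at the transition state of the methyl member. For overall progress, the mean share of their change in bond order that the three forming and breaking bonds have made at the transition state of the methyl member, 66%, and that at the transition state of the hydroxy member, 64%, are about the same. For evenness, the synchronicity at the transition state of the methyl member, 0.84, is larger than that at the transition state of the hydroxy member, 0.78.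

Then the charges on the reacting carbons. On the substituted carbon the calculation finds that the charge on C5 at the transition state of the hydroxy member, 0.15 e, is more positive than that at the transition state of the methyl member, -0.05 e. On the carbonyl carbon, the charge on C2 at the transition state of the hydroxy member, 0.44 e, is more negative than that at the transition state of the methyl member, 0.47 e. On the other alkyne carbon, the charge on C7 at the transition state of the methyl member, 0.14 e, is more positive than that at the transition state of the hydroxy member, 0.09 e.

Which of these charges goes with the barrier in this pair?

In this pair the lower barrier in electronic energy above the minimum at the reactant end of the path at ωB97M-V/def2-TZVP//B3LYP-D3(BJ)/def2-SVP in the gas phase goes with the more positive charge on C7 at the transition state.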